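The bonds to be made and broken, named by their atom labels, stand in the reaction `C[C:6](=[CH2:2])[CH:3](N)[CH:9](C)[NH2:4]>>[H]/[N:4]=[CH:9]\C.C[C:6]([CH3:2])=[CH:3]N`. A class here gathers steps in which the same bonds change; in this step a carbon-hydrogen bond forms, a carbon-carbon bond breaks, a hydrogen-nitrogen bond breaks, a carbon-carbon single bond becomes a double bond, a carbon-nitrogen single bond becomes a double bond and a carbon-carbon double bond becomes a single bond; its fellow members are steps that start from one molecule, from two public data sets, recomputed here. For the class it counts which bonds change and which of them share an atom, nothing else in the molecule; no member has more than 10 non-hydrogen atoms. The reactant is an open-chain diamine with one carbon-carbon double bond, between C2 and C6. C2 is a terminal methylene carbon. C6 carries a methyl group and is bonded to C3. C3 carries an amino group and one hydrogen and is bonded to C9. C9 carries a methyl group, one hydrogen and the other amino group, whose nitrogen is N4; H4 is one of the two hydrogens on N4. H4 passes from N4 to C2: H4-N4 breaks and C2-H4 forms. C3-C9 breaks, which divides the chain into two molecules. C9-N4 rises to a double bond, C6-C3 rises to a double bond and C2-C6 drops to a single bond. At the saddle point the reacting atoms C2, C6, C3, C9, N4 and H4 form a ring of six atoms. One product is the imine `[H]/[N:4]=[CH:9]\C`, in which C9 bears a methyl group and one hydrogen and N4 bears one hydrogen. The other is the enamine `C[C:6]([CH3:2])=[CH:3]N`: C6 bears two methyl groups, C2 being one of them, and a double bond to C3, which bears the amino group and one hydrogen. Barriers from the minimum at the reactant end of the path, in electronic energy, in the gas phase, on geometries optimised at B3LYP-D3(BJ)/def2-SVP. Between B3LYP/def2-SVP and B3LYP-D3(BJ)/def2-SVP this step's barrier moves by -1.2 kcal/mol: from 39.5 kcal/mol to 38.3 kcal/mol. Eight of ten of the 62 steps of its class computed alike show a move between -1.5 kcal/mol and -0.2 kcal/mol, with a median of -0.8 kcal/mol: this step lies inside that span. Take the barrier at B3LYP/def2-SVP of a next step computed alike and add the median of its class; the barrier at B3LYP-D3(BJ)/def2-SVP should lie within 0.7 kcal/mol of that: the sum lay that near in eight of ten or more of the steps counted. Left as it stands, this step's 39.5 kcal/mol at B3LYP/def2-SVP lies 1.2 kcal/mol from its barrier at B3LYP-D3(BJ)/def2-SVP; once the median is added the distance is 0.4 kcal/mol (the sum: 38.7 kcal/mol): within the allowance. This step belongs to the 62 steps counted. With the geometries unchanged, a better level, ωB97M-V/def2-TZVP, gives this step a barrier of 48.5 kcal/mol.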